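`C[C:3]1=[C:7](F)[CH2:8][N:5]=[N:2][CH2:4]1`

Same in both reactions: a six-membered ring built from C3, C7, C8, N5, N2 and C4, a methyl group on C3, a double bond between C3 and C7 and another between N2 and N5. The step is the same too, written here for the fluoro case: `C[C:3]1=[C:7](F)[CH2:8][N:5]=[N:2][CH2:4]1>>C[C:3]([C:7](F)=[CH2:8])=[CH2:4].[N:5]#[N:2]`. C8-N5 and C4-N2 break, and the two ring nitrogens leave as a molecule of nitrogen. C7-C3 drops to a single bond, while C8-C7 and C3-C4 each rise to a double bond and N2-N5 to a triple bond, and a diene remains.

What differs is the group on C7: fluoro in `C[C:3]1=[C:7](F)[CH2:8][N:5]=[N:2][CH2:4]1`, 2-fluorophenyl in `C[C:3]1=[C:7](c2ccccc2F)[CH2:8][N:5]=[N:2][CH2:4]1`. Neither breaking bond touches C7. It is bonded directly to C8, the carbon end of C8-N5, so the group stands one bond away from that carbon. C4 is reached from C7 through C3, so the group stands two bonds away from C4.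

What does swapping the group do to the barrier? At the transition state, what happens to C8-N5, the bond at the neighbour of C7, and what to the other one, C4-N2? Where does the step end?

What follows is electronic energy at ωB97M-V/def2-TZVP on geometries from B3LYP-D3(BJ)/def2-SVP in the gas phase wherever nothing else is named, with each barrier counted from the reactant at its lowest located minimum. In the calculation the fluoro member has a 13.7 kcal/mol barrier in electronic energy above the reactant at its lowest located minimum at ωB97M-V/def2-TZVP//B3LYP-D3(BJ)/def2-SVP in the gas phase for the fluoro member. The 2-fluorophenyl member comes to a 14.7 kcal/mol barrier in electronic energy above the reactant at its lowest located minimum at ωB97M-V/def2-TZVP//B3LYP-D3(BJ)/def2-SVP in the gas phase for the 2-fluorophenyl member. Side by side, the barrier in electronic energy above the reactant at its lowest located minimum at ωB97M-V/def2-TZVP//B3LYP-D3(BJ)/def2-SVP in the gas phase of the 2-fluorophenyl member lies 1.1 kcal/mol above that of the fluoro member.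

Now the transition states, starting with the bond at the neighbour of C7. C8-N5 at the transition state of the fluoro member, 1.88 Å, is longer than that bond at the transition state of the 2-fluorophenyl member, 1.80 Å. Then the bond reached through C3: C4-N2 at the transition state of the fluoro member, 1.80 Å, is shorter than that bond at the transition state of the 2-fluorophenyl member, 1.89 Å. Inside each member? C8-N5 at the transition state of the fluoro member, 1.88 Å, is longer than C4-N2, 1.80 Å, while C8-N5 at the transition state of the 2-fluorophenyl member, 1.80 Å, is shorter than C4-N2, 1.89 Å.

One convention for the progress of these bonds: bond orders are Wiberg bond orders in the IAO basis, at B3LYP-D3(BJ)/def2-SVP. In the optimised structure of the fluoro case, C8-N5 and C4-N2 are about equally far along at the transition state of the fluoro member. For the pair, the two members are about the same in the mean share of their change in bond order that the two breaking bonds have made and the synchronicity, all at the transition state, and the transition state is early in both members.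

Where the step ends: both reactions leave the diene and nitrogen, and the reaction energy in electronic energy between the separate, relaxed molecules of the two sides at ωB97M-V/def2-TZVP//B3LYP-D3(BJ)/def2-SVP in the gas phase for the 2-fluorophenyl member, -34.2 kcal/mol, is higher than that for the fluoro member, -38.9 kcal/mol.

Finally, the two barriers once more: the barrier in electronic energy above the reactant at its lowest located minimum at B3LYP-D3(BJ)/def2-SVP in the gas phase for the fluoro member, 10.7 kcal/mol, and that for the 2-fluorophenyl member, 11.6 kcal/mol, are about the same.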